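A: How high is the barrier in this step? `c1ccc(cc1Oc1ncn[c:8]c1N(C(c1ccc(cc1)F)=O)C[CH:7]=[CH2:1])C(F)(F)F>>N1(c2[c:8]([C@@H:7](C1)[CH2:1])ncnc2Oc1cc(ccc1)C(F)(F)F)C(c1ccc(cc1)F)=O`

B: What has to change between the two drawings?

A: C8, the radical carbon of the six-membered ring with two nitrogens, bonds to C7 of the allyl group. C7-C8 forms, and C1-C7 becomes a single bond. In the product, the unpaired electron is drawn on C1.

B: What stands around the reacting atoms?

A: C8 has a ring nitrogen on one side and, on the other, the ring carbon that carries the amide nitrogen. That amide nitrogen holds both the allyl group and the fluorobenzoyl group. The next ring carbon bears an aryloxy group, whose benzene ring has a trifluoromethyl group.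

The drawing shows an attack of an aryl radical on an allyl group that closes a five-membered ring.

B: Which distances describe the transition state?

A: The transition state has C7-C8 of length 2.21 Å in the transition state and a C1-C7 distance of 1.35 Å at the saddle.

B: And what do the two outer structures show for these bonds?

A: The reactant has C1-C7 measuring 1.32 Å at the reactant end of the path. The product has C7-C8 at 1.52 Å at the end of the path and a C1-C7 distance of 1.48 Å at the product end.

B: Now the energies. What is the setting?

A: For all of them, counting starts at the starting minimum, in gas-phase free energy (low modes treated after Grimme, 1 atm and 298 K). The origin of coordinates and energies is the neural network potential OrbMol v2.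

B: How high is the climb, then?

A: The ring closure has a 6.5 kcal/mol barrier. The path started from one initial conformer.

B: And where does the step finish?

A: This step has a reaction energy of -25.3 kcal/mol, from the first minimum to the last. The potential was trained to match ωB97M-V in def2-TZVPD.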